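Question: how does the carboxamide carbon of `C=C(C(N)=O)/C(N)=C\N` travel along the carbon chain to give `C=C=C(N)[C@H](N)C(N)=O`, where does the transition state lie, and how high is it?

Read the groups off the labelled reaction, `C=[C:6]([C:7](N)=O)/[C:2](N)=[CH:5]\N>>C=[C:6]=[C:2](N)[C@H:5](N)[C:7](N)=O`. C6 carries a terminal methylene group, the carboxamide carbon C7, and C2. C2 bears an amino group and is joined by a double bond to C5, which bears a hydrogen and a second amino group. C7 is the carbonyl carbon of a primary amide. In the product C7 sits on C5, now a carbon with four single bonds, and C6 is the middle carbon of an allene that runs from the methylene group to C2. Four bonds are involved. C7-C5 forms. C7-C6 breaks. C2-C5 drops to a single bond. C2-C6 rises to a double bond. At the transition state the reacting atoms C7, C6, C2 and C5 form a ring of four atoms.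

What would one expect from the structures alone? The forecaster reasoned that the two amino groups make C5 a nucleophilic carbon, and it reasoned that the amide carbon C7 is its electrophilic partner. It therefore expected C5 to build bonding to C7 while the old link of C7 to C6 was still largely whole. The cleavage should come only afterwards, pushing electron density along C6 and C2 to close the allene. The forecaster concluded that the transition state would be late, with the new bond formed to a good extent and the allene largely shaped. It pictured one continuous stage with no pause along the way. The forecaster thought a thermal shift of this kind should be costly, and it expected charge separation over the amino groups and the amide oxygen to bring the cost down somewhat.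

Now follow the path. Two conventions are needed: unless something else is named, an energy here is an electronic energy at B3LYP-D3(BJ)/def2-SVP in the gas phase, and a barrier is counted from the minimum at the reactant end of the path, and bond orders are Wiberg bond orders in the IAO basis.

Look at the two bonds to C7 where their change starts: 1% into the stretch of the path in which the bonds change, the electronic energy at B3LYP-D3(BJ)/def2-SVP in the gas phase stands at 36.2 kcal/mol above the minimum at the reactant end of the path; C7-C5 is 2.51 Å long (bond order 0.06), C7-C6 is 1.51 Å long (0.94). The next place to inspect the same pair of bonds is the top of the profile, where 52% into that stretch the energy stands at 73.1 kcal/mol; C7-C5 is 1.71 Å long (bond order 0.73), C7-C6 is 1.61 Å long (0.80).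

As for the location of that summit, the blind forecast that the transition state would be late does not hold: judged by how far the bond changes have come, the transition state is central. Concerning the sequence of the two bonds to C7, the forecast that C7-C5 would change before C7-C6 along the path holds: along the path C7-C6 lags behind C7-C5. The forecast that the path would run in one stage holds: the path has a single stage.

What remains is the height. The profile peaks with a barrier in electronic energy above the minimum at the reactant end of the path at B3LYP-D3(BJ)/def2-SVP in the gas phase that comes to 73.1 kcal/mol. A single-point energy on the same geometries yields a barrier in electronic energy above the minimum at the reactant end of the path at ωB97M-V/def2-TZVP//B3LYP-D3(BJ)/def2-SVP in the gas phase that comes to 67.1 kcal/mol. Against the path's own value, the blind forecast of 38.0 kcal/mol for the barrier in electronic energy above the minimum at the reactant end of the path at B3LYP-D3(BJ)/def2-SVP in the gas phase was 35.1 kcal/mol too low.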